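What happens in `C[N:7]([C:8](OC1CC1)=[O:5])[Si:1](C)(C)C>>C/[N:7]=[C:8](\OC1CC1)[O:5][Si:1](C)(C)C`, and how high is its barrier?

Begin with the left-hand side, `C[N:7]([C:8](OC1CC1)=[O:5])[Si:1](C)(C)C`, and with what sits on each labelled atom. N7 carries three groups: a methyl group, the trimethylsilyl group through Si1, and C8. C8 is the central carbon of a carbamate: it has a double bond to O5, a single bond to N7 and a single bond to a second oxygen. That second oxygen carries a cyclopropyl group, a three-membered ring of carbons. Si1 carries three methyl groups besides its bond to N7, which makes four bonds at silicon. O5 has C8 as its one neighbour.

Now read the right-hand side, `C/[N:7]=[C:8](\OC1CC1)[O:5][Si:1](C)(C)C`. Si1 has the same three methyl groups, and its fourth bond runs to O5. N7 keeps its methyl group and has C8 as its one other neighbour. The cyclopropyl group and the oxygen that holds it keep all their connections, and so do the three methyl groups on silicon.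

N7 and O5 are both bonded to C8, so the trimethylsilyl group travels between two atoms that are one carbon apart. Silicon gives up the nitrogen and takes the oxygen, and the carbon-oxygen double bond of the left-hand side gives way to a carbon-nitrogen double bond on the right. Both sides are neutral molecules made of the same atoms, with no formal charge anywhere. The height of the barrier for this shift takes a calculation.

Energies are electronic, at B3LYP-D3(BJ)/def2-SVP; the barrier is counted from the minimum at the reactant end of the path; each number in a solvent rests on single points at the gas-phase geometries and is set against the gas phase; 0.5 kcal/mol or less counts as about the same. For the passage of Si1 from N7 to O5, the calculation finds a barrier of 23.9 kcal/mol in the gas phase. Acetonitrile raises the barrier by 1.2 kcal/mol in the conductor-like model and raises it by 0.6 kcal/mol in SMD. Toluene raises the barrier by 0.6 kcal/mol in the conductor-like model and raises it by 0.1 kcal/mol in SMD: the second counts as about the same as in the gas phase. Of the two solvents in the conductor-like model, acetonitrile gives the higher barrier, by 0.6 kcal/mol. By charge is meant the IAO charge. The labelled atoms are Si1 of the trimethylsilyl group and N7, C8 and O5 of the carbamate, and the bonds that change at them are Si1-O5, which forms, Si1-N7, which breaks, N7-C8, which rises to a double bond, and C8-O5, which drops to a single bond. The labelled atoms bear about as much charge, whatever its sign, at the transition state as at the reactant end of the path. Take 100 steps computed alike whose labelled atoms bear about as much charge, signs aside, at the transition state: acetonitrile in the conductor-like model lowers the barrier in 47 of them, leaves it about the same in 35 and raises it in 18; this step is among the 18 with the higher barrier; in SMD acetonitrile raises this step's barrier.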